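The question: how high is the barrier of the step below, and what happens to that number when the level of theory changes at one and the same saddle point?

The step is `C[C:6](/[CH:9]=[C:4](/C1OCCO1)[CH:7]=[CH2:3])=[C:1]=O>>C[C:6]1=[CH:9][C:4](C2OCCO2)=[CH:7][CH2:3][C:1]1=O`. On the left, C1 is the ketene carbon: it carries the oxygen and is double-bonded to C6, and C6 bears a methyl group. C6 is joined to C9, and C9 is double-bonded to C4. C4 bears the dioxolane ring and is joined to C7, and C7 is double-bonded to C3, a methylene end. The two ends of this chain are C1 and C3, and C1-C3 forms as the new bond. The drawn product has a six-membered ring with its ketone at C1. In that product C6-C9 and C4-C7 each rise to a double bond, while C1-C6, C9-C4 and C7-C3 each drop to a single bond.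

As drawn, from left to right, this step is a six-electron ring closure of a dienylketene to a cyclohexa-2,4-dienone.

How high does the saddle point of this closure stand? How far does that number move from one level to another? And where does the path end?

For the first question a convention is needed: barriers are counted from the reactant at its lowest located minimum; unless something else is named they are given in electronic energy, in the gas phase, at ωB97M-V/def2-TZVP//B3LYP-D3(BJ)/def2-SVP. On that footing the calculation finds a barrier of 12.0 kcal/mol in electronic energy above the reactant at its lowest located minimum at ωB97M-V/def2-TZVP//B3LYP-D3(BJ)/def2-SVP in the gas phase.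

Now the level of theory. With the saddle point and the minima on both sides kept as optimised at B3LYP-D3(BJ)/def2-SVP, the barrier in electronic energy above the reactant at its lowest located minimum in the gas phase comes to 9.9 kcal/mol at B3LYP-D3(BJ)/def2-SVP, 9.5 kcal/mol at B3LYP/6-31G(d), 9.4 kcal/mol at B3LYP-D3(BJ)/6-31G(d), 12.4 kcal/mol at ωB97X-D/def2-TZVP and 12.0 kcal/mol at ωB97M-V/def2-TZVP.

Each of these can be set against the level of the geometry itself. In one comparison, going from B3LYP-D3(BJ)/def2-SVP to B3LYP/6-31G(d)//B3LYP-D3(BJ)/def2-SVP, in electronic energy in the gas phase, moves the barrier, counted from the reactant at its lowest located minimum, by 0.4 kcal/mol, which counts as about the same. In a second, going from B3LYP-D3(BJ)/def2-SVP to B3LYP-D3(BJ)/6-31G(d)//B3LYP-D3(BJ)/def2-SVP, in electronic energy in the gas phase, moves the barrier, counted from the reactant at its lowest located minimum, by 0.5 kcal/mol, which counts as about the same. In a third, going from B3LYP-D3(BJ)/def2-SVP to ωB97X-D/def2-TZVP//B3LYP-D3(BJ)/def2-SVP, in electronic energy in the gas phase, raises the barrier, counted from the reactant at its lowest located minimum, by 2.5 kcal/mol.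

The path ends at the closed ring. The step has a reaction energy of -33.6 kcal/mol in electronic energy between the minima at the two ends of the path at ωB97M-V/def2-TZVP//B3LYP-D3(BJ)/def2-SVP in the gas phase. The same step shows a reaction energy of -34.0 kcal/mol in electronic energy between the minima at the two ends of the path at B3LYP-D3(BJ)/def2-SVP in the gas phase.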